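`C[N:6]1[C:1](=[O:5])[C:7](=O)[C:9](Cl)=[C:4]1c1cccnc1`

N6-C1 and C1-C7 are the two bonds that have to be broken in `C[N:6]1[C:1](=[O:5])[C:7](=O)[C:9](Cl)=[C:4]1c1cccnc1>>C/[N:6]=[C:4](\c1cccnc1)[C:9](Cl)=[C:7]=O.[C-:1]#[O+:5]`, and the drawing holds no new bond between atoms that were apart. The step drawn here, read from left to right, is a loss of carbon monoxide from a pyrrole-2,3-dione to an imidoylketene. The reactant is a five-membered ring of N6, C1, C7, C9 and C4, and the ring nitrogen N6 carries a methyl group. C1 is an amide carbonyl carbon with O5 as its oxygen, and it carries nothing beyond N6, C7 and O5. C7 is a ketone carbon, set between C1 and C9. C9 bears the chlorine atom and is joined by a double bond to C4, and C4 bears a pyridyl group. The two bonds that break both end at C1, and this carbon leaves the ring with O5 as carbon monoxide, the diatomic product, drawn with a negative formal charge on C1 and a positive one on O5. C1-O5, a double bond in the reactant, is a triple bond in that product. The other product is an open chain in which N6-C4 rises to a double bond, which makes N6 an imine nitrogen. In that chain C9-C4 drops to a single bond and C7-C9 rises to a double bond. C7 is then the ketene carbon, with double bonds to C9 and to its oxygen. Every barrier is taken from the reactant at its lowest located minimum; barriers are told in electronic energy, at B3LYP-D3(BJ)/def2-SVP; a solvent model enters by single points alone, on the geometries optimised in the gas phase. This step has a barrier of 55.5 kcal/mol in a conductor-like polarizable continuum model of acetonitrile and one of 57.5 kcal/mol in the SMD (solvation model based on density) continuum model of acetonitrile: a change of +2.0 kcal/mol. Looking at all 245 counted steps of this class, the barrier shifts by a median of +1.6 kcal/mol, in eight of ten steps by +1.3 kcal/mol to +1.9 kcal/mol; this step belongs to those counted and lies above that span. With a further step of the class in view, its barrier in the conductor-like model of acetonitrile plus 1.6 kcal/mol stands for the one in the SMD model of acetonitrile, plus or minus 0.3 kcal/mol, the farthest that the span runs from its median; the margin is as wide as the shift scatters in the class and says nothing of a model's accuracy. Carried out on this step, the rule gives 55.5 kcal/mol plus 1.6 kcal/mol, that is 57.1 kcal/mol, beside 57.5 kcal/mol computed in the SMD model of acetonitrile; the two lie 0.4 kcal/mol apart, outside the margin; had nothing been added, 2.0 kcal/mol would lie between the two.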